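Start with what sits on the reacting atoms as drawn: `C[C@@:2](N)([O:8]N)[CH2:4][CH2:6]N>>C[C@:2](N)([CH2:6]N)[CH2:4][O:8]N`. What changes in this step is this: a carbon-carbon bond forms, a carbon-oxygen bond forms, a carbon-carbon bond breaks and a carbon-oxygen bond breaks; the class of this step holds steps that start from one molecule, taken from two public data sets and computed anew, that share one pattern of such changes with it. In the steps of one class the same bonds change and the same ones share an atom; the members have at most 10 non-hydrogen atoms.

The starting molecule is an open chain hung on C2, a carbon with four groups and no hydrogen: a methyl group, an amino group, the oxygen O8 and the methylene carbon C4. O8 links C2 to a nitrogen with two hydrogens, an aminooxy group, which puts oxygen and nitrogen on the same carbon. C4 carries two hydrogens and is joined to C6, a second methylene carbon. C6 ends the chain with a primary amino group. The four reacting atoms are C2, C4, C6 and O8, and they start out as a run of three carbons with the oxygen on the end: O8 on C2, C2 on C4, C4 on C6. C2-O8 breaks and C4-C6 breaks. C2-C6 forms and C4-O8 forms. At the saddle point the reacting atoms form a ring of four atoms. In the product, `C[C@:2](N)([CH2:6]N)[CH2:4][O:8]N`, C2 bears C6 with its amino group, an aminomethyl arm, and C4 bears O8 with its nitrogen, a methylene carrying the aminooxy group.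

Electronic energies in the gas phase, barriers from the minimum at the reactant end of the path; both levels on geometries from B3LYP-D3(BJ)/def2-SVP. Between B3LYP-D3(BJ)/def2-SVP and ωB97M-V/def2-TZVP this step's barrier moves by +6.5 kcal/mol: from 87.2 kcal/mol to 93.7 kcal/mol. Its class, 95 steps computed alike, has a median of +4.9 kcal/mol for that change, with eight of ten from +1.5 kcal/mol to +8.1 kcal/mol: this step lies inside that span. For a next step of this class computed alike, add the class's median to its barrier at B3LYP-D3(BJ)/def2-SVP and allow 3.4 kcal/mol either way for the barrier at ωB97M-V/def2-TZVP: the sum lay that near in eight of ten or more of the steps counted. On this step itself the barrier at B3LYP-D3(BJ)/def2-SVP lies 6.5 kcal/mol from the one at ωB97M-V/def2-TZVP; the median added brings it to 92.1 kcal/mol, 1.6 kcal/mol away: within the allowance. This step is itself among the 95 steps counted.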